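`COC(=O)[C:6]([C:2](C(C)=O)=[CH2:5])=[N+:4]=[N-:3]`

The bonds that have to be made and shifted are C5-N3, C5-C2, C2-C6 and C6-N4, in this reaction: `COC(=O)[C:6]([C:2](C(C)=O)=[CH2:5])=[N+:4]=[N-:3]>>COC(=O)[C:6]1=[C:2](C(C)=O)[CH2:5][N:3]=[N:4]1`. The step drawn here, read from left to right, is a 1,5-electrocyclisation of a vinyldiazo compound to a 3H-pyrazole.

The starting material is an open chain that carries a diazo unit. C6 holds that unit, with N4 bonded to C6 and N3 at the free end. N4 has a formal positive charge and N3 a formal negative charge. C6 also bears the methyl ester group, and its third neighbour is C2. C2 bears the acetyl group and is doubly bonded to C5, a methylene end with two hydrogens. The chain therefore runs from N3 through N4, C6 and C2 to C5, five atoms in a row, with N3 and C5 as its two ends and nothing joining them in the starting material.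

C5-N3 is the one new bond, and it joins those two ends. No bond breaks outright. C5-C2 drops to a single bond, and so does C6-N4. C2-C6 rises to a double bond. Neither the ester group nor the acetyl group has a bond that changes in the drawing, and each stays on its carbon as a substituent.

The product is a five-membered ring of C6, C2, C5, N3 and N4, and it carries no formal charges. C5 is now a ring methylene bonded to N3, with its two hydrogens kept. N3 and N4 are doubly bonded in the ring, and the ester group and the acetyl group now sit on the two ends of a ring carbon-carbon double bond.

Both barriers count from the reactant at its lowest located minimum, at B3LYP-D3(BJ)/def2-SVP in the gas phase, with geometries and harmonic frequencies of that level; in this class one molecule passes through the saddle point. The energy that vibrations keep at absolute zero, the zero-point energy, differs between starting point and saddle point: that difference is added. This reaction's barrier: 32.2 kcal/mol in electronic energy, 30.5 kcal/mol with zero-point energy; the correction is -1.7 kcal/mol. 57 reactions counted for the class: a median correction of -1.0 kcal/mol, four in five between -1.2 kcal/mol and -0.8 kcal/mol. For a further reaction of the class: its electronic barrier less 1.0 kcal/mol, margin 0.2 kcal/mol: enough in at least four of five counted reactions. What the median correction gives here, 31.2 kcal/mol, misses the computed 30.5 kcal/mol by 0.7 kcal/mol: outside the margin.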